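The reaction `CC[C+]([CH:1]=[CH2:8])[C:9](CC)=[CH2:3]>>CCC1=[C:9](CC)[CH2:3][CH2:8][CH+:1]1` joins two atoms that carry only hydrogen: C8 and C3 are methylene ends, each with two hydrogens. Next to C3 stands C9, which bears an ethyl group. Next to C8 stands C1, which bears one hydrogen, so the C1 and C8 end of the chain has no alkyl group on it. C1 and C9 are both attached to the central carbon, an unlabelled atom that holds the formal positive charge in the reactant `[CH2:8]=[CH:1][C+](CC)[C:9](=[CH2:3])CC` and bears a second ethyl group. The ethyl groups therefore stand on neighbouring carbons of a chain of five carbons, with C8 and C3 at its two ends. The step drawn here, read from left to right, is a 4 pi electrocyclic ring closure of a pentadienyl cation.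

In the reactant, a double bond joins C1 to C8 and another joins C9 to C3, and the charged central carbon lies between C1 and C9. One new carbon-carbon bond forms in the step: C8-C3, between the two methylene ends. C8 and C3 stand at the ends of the chain, so a ring closes. The product `CCC1=[C:9](CC)[CH2:3][CH2:8][CH+:1]1` has five ring atoms: the central carbon, C9, C3, C8 and C1. C8-C1 drops to a single bond, and C9-C3 drops to a single bond. No bond breaks outright, and no hydrogen changes its carbon. C8 and C3 are now neighbouring ring methylene groups, each still with its two hydrogens. As drawn, the ring's double bond joins C9 to the formerly charged central carbon, and each of these two atoms keeps its ethyl group. The formal positive charge now stands on C1, which keeps its one hydrogen and has C8 and the ethyl-bearing central carbon as ring neighbours. Reactant and product are isomeric cations, each with a single positive charge.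

Energies are electronic, at B3LYP-D3(BJ)/def2-SVP in the gas phase, counted from the minimum at the reactant end of the path; how far a bond has come means the share made of its change in Wiberg bond order between the path's two ends. 5.0 kcal/mol is the barrier, -28.9 kcal/mol the reaction energy. At the saddle point C8-C3 measures 2.31 Å (bond order 0.34). At the saddle point the forming bond has come 27% of its way; its class, 180 steps computed alike, has a median of 29%, with eight of ten from 21% to 43%: this step lies inside that span. Halved at the median of their reaction energies, -21.1 kcal/mol, these steps show a median of 25% at the saddle points of the more downhill half and of 38% in the other half: in this class the bonds have come less far at the saddle points of the more downhill steps; this step is of the more downhill half. From class to class: of the 154 classes computed alike, the third whose median reaction energies are the most downhill (-108.0 kcal/mol to -35.0 kcal/mol) has its classes' saddle points at a median of 26%, the middle third 39%, the third at the uphill end (-10.0 kcal/mol to +38.3 kcal/mol) 51%; this step's class, at -21.1 kcal/mol, is of the middle third; for related steps textbooks know this direction, the more downhill the earlier the saddle point, as the Hammond postulate. On a next step of this step's class allow for 14 points to either side of the class's median: eight of ten or more of its steps lie within that; less far the more downhill that next step is.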